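Question: for the ring closure of `C=CC[N+](=C)[O-]` with `C#CC(F)(F)F`, follow the computed path from reactants to product, say where the transition state lies and give the height of the barrier.

Start at the reactant end, with the two molecules as drawn. In `C=CC[N+:9](=[CH2:5])[O-:1]` the nitrogen N9 carries a formal positive charge, a double bond to the methylene carbon C5, a single bond to the negatively charged oxygen O1, and an allyl group that takes no part in the step. In `FC(F)(F)[C:6]#[CH:4]` the triple bond joins C4, which bears a hydrogen, to C6, which bears the trifluoromethyl group. The product is `C=CC[N:9]1[CH2:5][CH:4]=[C:6](C(F)(F)F)[O:1]1`, a ring of five atoms in which N9, C5, C4, C6 and O1 are linked in a circle.

Reading the two sides against each other gives the bookkeeping. C5-C4 forms. O1-C6 forms. C5-N9 drops to a single bond, and in the alkyne the triple bond is taken back by one order, which leaves a double bond in the product ring. At the transition state the reacting atoms form a ring of five atoms.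

Three questions are open. Where do the two new contacts stand at the beginning and at the end of the bond changes? Where on this stretch does the transition state lie? How high is the barrier?

Two conventions are needed for the answers. For the bonds, by bond order is meant the Wiberg bond order in the IAO basis. For the energies, energies are given in electronic energy at B3LYP-D3(BJ)/def2-SVP in the gas phase, unless something else is named, and a barrier is counted from the complex of the two partners.

Look at the two gaps that have to close, from the methylene carbon to the alkyne end with the hydrogen and from the oxygen to the alkyne carbon with the trifluoromethyl group. 3% into the stretch of the path in which the bonds change, the electronic energy at B3LYP-D3(BJ)/def2-SVP in the gas phase stands at 3.3 kcal/mol above the complex of the two partners; C5-C4 is 2.71 Å long (bond order 0.07), O1-C6 is 2.45 Å long (0.08).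

Next comes the top of the profile and its place on the stretch. In the calculation, the transition state lies at 40% of the stretch of the path in which the bonds change. As a verdict on its character, judged by how far the bond changes have come, the transition state is early. As to the shape of the profile, the path runs in one stage.

How far along are the two new bonds when each has reached the midpoint of its change? For the carbon-carbon bond, C5-C4 is half changed at 52% of the stretch of the path in which the bonds change. For the carbon-oxygen bond, O1-C6 is half changed at 59% of that stretch.

Now the height of the top. The path's own profile has a barrier of 8.8 kcal/mol in electronic energy above the complex of the two partners at B3LYP-D3(BJ)/def2-SVP in the gas phase. A single-point energy on the same geometries yields a barrier of 10.9 kcal/mol in electronic energy above the complex of the two partners at ωB97M-V/def2-TZVP//B3LYP-D3(BJ)/def2-SVP in the gas phase.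

What remains is the product end, where the same two distances are to be read again beside the energy. 96% into the stretch of the path in which the bonds change, the electronic energy at B3LYP-D3(BJ)/def2-SVP in the gas phase stands at 36.3 kcal/mol below the complex of the two partners; C5-C4 is 1.58 Å long (bond order 0.97), O1-C6 is 1.48 Å long (0.95).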